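What sits on and next to the reacting atoms? The reactant is `C[CH:4]([C:5]#N)[CH2:2][C:6](N)=O`. C4 carries three carbon groups: a methyl group, the cyano group, whose carbon is C5, and the methylene carbon C2. C2 in turn is bonded to C6, the carbonyl carbon of the amide group. Labelled for the other channel, the same molecule reads `C[CH:4](CC(N)=O)[C:5]#[N:9]`, and there the nitrogen of the cyano group is N9.

Which bonds does each channel change? Channel 2 is `C[CH:4](CC(N)=O)[C:5]#[N:9]>>C[CH:4](CC(N)=O)[N+:9]#[C-:5]`. C4-N9 forms and C4-C5 breaks. The product side is one molecule, an isomer of the reactant, in which C4 is bonded to N9 and C5 is the terminal atom, with a formal negative charge beside the positive charge on N9.

Channel 1 is `C[CH:4]([C:5]#N)[CH2:2][C:6](N)=O>>C[CH:4]=[CH2:2].N#[C:5][C:6](N)=O`. C6-C5 forms, C4-C5 breaks and C2-C6 breaks. C4-C2 rises to a double bond. The product side is two molecules: propene, which holds C2 and C4, and a molecule with the cyano group on the amide carbon. The reacting atoms form a ring of four atoms at the transition state. C4-C5 is the one bond that breaks in both channels.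

What would one expect from these structures? The forecaster reasoned that channel 1 would be a forbidden exchange of two sigma bonds in a square arrangement, with no hydrogen to shuttle. The forecaster pictured the cyano group of channel 1 swinging through space onto the carbonyl carbon. The forecaster thought that channel 2 would be a well-behaved shift of one carbon across the cyano group, with the triple bond retained. The forecaster expected that channel 2 would have the lower barrier by a clear margin, because one bond exchange should beat a forbidden fragmentation.

Now the two barriers. The level is B3LYP-D3/TZVP in the gas phase and the energies are given in electronic energy, unless something else is named; a barrier is counted from the reactant as the data set optimised it on its own. The energies are the RGD1 data set's own, at B3LYP-D3/TZVP; the set assigned each saddle point to its reaction with a trained classifier and reports no path followed from any of them at a DFT level; bond orders and charges are ours, at B3LYP-D3(BJ)/def2-SVP on the data set's geometries. The blind forecast that channel 2 would have the lower barrier holds: the barrier in electronic energy at B3LYP-D3/TZVP in the gas phase (above the reactant as the data set optimised it on its own) on channel 1, 99.7 kcal/mol, is higher than that on channel 2, 61.5 kcal/mol.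

Which channel does the calculation name, and by what gap? Channel 2 has the lower barrier of the two channels told here, and the barrier in electronic energy at B3LYP-D3/TZVP in the gas phase (above the reactant as the data set optimised it on its own) of channel 2 lies 38.2 kcal/mol below that of channel 1. Now the margin between the channels: the blind forecast of 20.0 kcal/mol for the gap by which channel 2 would lie below the other, both barriers taken in electronic energy at B3LYP-D3/TZVP in the gas phase (above the reactant as the data set optimised it on its own), came out 18.2 kcal/mol too small.

And the two product sides? The reaction energy in electronic energy at B3LYP-D3/TZVP in the gas phase (between the molecules of the two sides, each as the data set optimised it on its own) on channel 1, 32.5 kcal/mol, is higher than that on channel 2, 20.5 kcal/mol.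

How far have the bonds come at each saddle point? The bond orders are of Wiberg's kind, in the IAO basis and the charges are IAO charges, at B3LYP-D3(BJ)/def2-SVP on the data set's geometries. On average the two forming and breaking bonds stand at 44% of their change in bond order at the transition state of channel 2. For the three bonds of the other channel, on average the three forming and breaking bonds stand at 55% of their change in bond order at the transition state of channel 1. Bond by bond, at the transition state of channel 1, C6-C5 is less advanced than C4-C5, and C6-C5 is further along than C2-C6 at the transition state of channel 1.

Where do the two saddle points stand as a whole? The transition state is central in both channels. On how evenly the bonds have changed, the synchronicity at the transition state of channel 1, 0.76, and that at the transition state of channel 2, 0.75, are about the same.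

What do the charges at the saddle points look like? Each channel has its own further atoms. Channel 2 shows -0.25 e on N9 at the transition state of channel 2. Channel 1 shows -0.32 e on C2 at the transition state of channel 1 and 0.44 e on C6. The two channels share C5 and C4. The charge on C5 at the transition state of channel 1, -0.08 e, is more positive than that at the transition state of channel 2, -0.11 e. The charge on C4 at the transition state of channel 1, 0.11 e, is more positive than that at the transition state of channel 2, 0.06 e.

Does the charge on C4 at the transition state go along with the barrier in this pair?

In this pair the lower barrier in electronic energy at B3LYP-D3/TZVP in the gas phase goes with the less positive charge on C4 at the transition state.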